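`C[C@H]1[C@H](C(F)(F)F)[C@@H:8]2[N:3]=[N:1][C@@:6]1(C)[N:7]=[N:5]2`

C6-N7 and N5-C8 are the two bonds that have to break in `C[C@H]1[C@H](C(F)(F)F)[C@@H:8]2[N:3]=[N:1][C@@:6]1(C)[N:7]=[N:5]2>>C[C@H]1[C@H](C(F)(F)F)[CH:8]=[N:3][N:1]=[C:6]1C.[N:5]#[N:7]`. As drawn, from left to right, this step is a retro-Diels-Alder loss of dinitrogen from the bridged adduct of an azine and an alkene or allene.

What is the starting molecule? `C[C@H]1[C@H](C(F)(F)F)[C@H:8]2[N:5]=[N:7][C@:6]1(C)[N:1]=[N:3]2` is a bicycle with two bridgehead carbons, C6 and C8, linked by three bridges of two atoms each. One bridge is the azo unit N3 and N1, joined by a double bond, with N3 on C8 and N1 on C6. The second is the azo unit N5 and N7, also joined by a double bond, with N5 on C8 and N7 on C6. The third bridge has two saturated carbons: the one on C6 carries a methyl group, and the one on C8 carries a trifluoromethyl group. C6 itself bears a methyl group, and C8 bears a hydrogen.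

What leaves? With C6-N7 and N5-C8 broken, N5 and N7 depart as dinitrogen, `[N:5]#[N:7]`, and N7-N5 becomes a triple bond.

What is new in the ring that stays? In `C[C:6]1=[N:1][N:3]=[CH:8][C@@H](C(F)(F)F)[C@@H]1C`, a six-membered ring, C6-N1 and C8-N3 are double bonds and N3-N1 is a single bond. C6 now bears its methyl group as an imine-type carbon, and C8 bears its hydrogen.

In the steps of this class one molecule passes through the saddle point; either barrier is a height above the reactant at its lowest located minimum; energies, harmonic frequencies and geometries are from B3LYP-D3(BJ)/def2-SVP, gas phase.

The energy that vibrations keep at absolute zero, the zero-point energy, differs between starting point and saddle point: that difference is added to the electronic barrier.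

A barrier of 7.5 kcal/mol with zero-point energy stands beside this step's electronic barrier of 9.4 kcal/mol: the correction is -1.9 kcal/mol.

A median correction of -1.9 kcal/mol comes from 562 counted steps of the class; the range -2.0 kcal/mol to -1.7 kcal/mol covers four of five; the step told here lies inside that range.

The class's lesson for a further step: electronic barrier less 1.9 kcal/mol for the barrier with zero-point energy; a margin of 0.2 kcal/mol covered at least four in five counted steps.

For this step the median correction gives 7.5 kcal/mol, the computed barrier 7.5 kcal/mol: a gap of 0.0 kcal/mol, inside the margin.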